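The forecaster reasoned from the unequal groups on one alkene in this reaction: `c1cc(ccc1)NC(/[CH:3]=[CH:6]/C(=O)c1cc(Cl)c(Cl)cc1)=O.o1[cH:8][cH:2][cH:7][cH:4]1>>[CH:7]1[C@@H:4]2O[C@H:8]([CH:2]=1)[C@@H:6](C(=O)c1cc(Cl)c(Cl)cc1)[C@@H:3]2C(Nc1ccccc1)=O`. The forecaster was shown the drawings, the bonds that change, the method and what was asked, and no number.

The drawing shows a Diels-Alder reaction.

What can be read off the drawing? C3 carries the amide group, and C6 carries the ketone group with its dichlorophenyl ring. In the furan the oxygen is bonded to C4 and C8, and C7 and C2 complete the ring. In the product C3-C4 and C6-C8 are new bonds, C3-C6 is a single bond, C7-C2 is a double bond, and the oxygen bridges C4 and C8.

Which new bond should be the shorter at the saddle point? The forecaster reasoned that the two chlorine atoms made the aryl ketone a much stronger acceptor than the amide. The forecaster argued that the amide nitrogen donated its lone pair into its own carbonyl group. That polarisation should make C3 the more electrophilic carbon, and its lowest empty orbital should have its larger coefficient there. C4 should therefore bond to C3 ahead of the other pair. The forecaster expected a clear difference between the two lengths at the transition state, with C6-C8 the longer.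

How high should the barrier be? The forecaster reasoned that the furan would be a reluctant partner because it would give up the stabilisation of its ring. The forecaster argued that activation at both ends of the alkene would bring the barrier down. Attractive dispersion contact between the furan and the large substrate should bring it down further. The forecaster concluded that a purely electronic barrier would carry no thermal or entropic penalty.

Now the calculation, and the energies of the step.

Behind both geometries and energies stands OrbMol v2, a neural network potential. The potential approximates ωB97M-V with def2-TZVPD. Energies and geometries both include a correction from a small network trained on related steps at the potential's target DFT level.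

Energies are gas-phase electronic energy, counted from the separated molecules.

Overall the step has a reaction energy that comes to -14.0 kcal/mol between the separate, relaxed molecules of the two sides. Its saddle point comes out at a barrier of 14.1 kcal/mol. The blind guess of 13.5 kcal/mol for the barrier was 0.6 kcal/mol too low. The barrier rests on a single starting conformer.

What do the bonds look like at the saddle point? GFN2-xTB supplied both the charges and the Wiberg bond orders. The two new bonds show a C3-C4 bond order of 0.41 at the saddle and a C6-C8 bond order of 0.33. The alkene carbons have a C3-C6 bond order of 1.39. The carbons of the furan ring have a C4-C7 bond order of 1.27, a C7-C2 bond order of 1.57 and a C2-C8 bond order of 1.30.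

Has charge moved between the two molecules? In the calculation, the substrate has taken up electron density at the transition state, and the furan has given up electron density at the transition state.

What remains is the lengths of the two new bonds. The optimised structures have C3-C4 measuring 1.57 Å at the product end of the path and C3-C4 at 2.04 Å in the transition state. The guess of 2.03 Å for C3-C4 was 0.01 Å too short.

The partner bond has C6-C8 at 1.57 Å at the path's product end and C6-C8 at 2.17 Å at the saddle. The forecast of 2.50 Å for C6-C8 proved 0.33 Å too long.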